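In `C[C:1](C/[N:6]=[CH:2]\O)=[O:5]>>C[C:1]12C[N:6]1[CH:2](O)[O:5]2` C1-N6 and C2-O5 form, and C1-O5 drops to a single bond and C2-N6 drops to a single bond. A class here gathers steps in which the same bonds change; in this step a carbon-nitrogen bond forms, a carbon-oxygen bond forms, a carbon-nitrogen double bond becomes a single bond and a carbon-oxygen double bond becomes a single bond; its fellow members are steps that start from one molecule, from two public data sets, recomputed here. Of a structure only the changing bonds, and which of them have an atom in common, decide on membership; 8 non-hydrogen atoms is the largest member's size. Reactant and product are isomers. The reactant is an open chain holding two double bonds with one methylene group between them. C1 is a ketone carbon: beside its double bond to O5 it carries a methyl group and that methylene group. The methylene group links C1 to N6, which bears no hydrogen and has its double bond to C2. C2 carries one hydrogen and a hydroxyl group. O5 is bonded to C1 alone. The product holds two new rings that share C1-N6. One is a three-membered ring of C1, N6 and the methylene carbon; the other is a four-membered ring of C1, N6, C2 and O5. C1 ends with four single bonds, to the methyl carbon, the methylene carbon, N6 and O5. N6 has three single bonds, to C1, C2 and the methylene carbon, and all three lie in rings. C2 bears its hydrogen and hydroxyl group and single bonds to N6 and O5. O5 bridges C1 and C2 as a ring oxygen. Geometries from B3LYP-D3(BJ)/def2-SVP; on them electronic energies in the gas phase, barriers from the minimum at the reactant end of the path. At M06-2X/def2-TZVP this step's barrier is 61.1 kcal/mol, at ωB97M-V/def2-TZVP 60.3 kcal/mol: a move by -0.8 kcal/mol. The 36 steps of its class computed alike show -1.5 kcal/mol in the median for that change, eight of ten between -2.5 kcal/mol and -0.4 kcal/mol: this step lies inside that span. An estimate for a next step of the class computed alike: its barrier at M06-2X/def2-TZVP and the class's median on top, 1.1 kcal/mol either way, for the barrier at ωB97M-V/def2-TZVP; eight of ten or more of the counted steps bear that out. With nothing added this step's barriers at M06-2X/def2-TZVP and at ωB97M-V/def2-TZVP lie 0.8 kcal/mol apart; with the median added the sum reads 59.6 kcal/mol and misses by 0.7 kcal/mol: within the allowance. The 36 steps counted include this step.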